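I start from the drawing: `FC(F)(F)[C:6]1=[C:4](c2ccccn2)[C:10](=[O:8])[C:7](=[O:3])[O:2]1>>[O+:3]#[C-:7].FC(F)(F)[C:6](=[O:2])[C:4](c1ccccn1)=[C:10]=[O:8]`. The reactant is a five-membered ring. Its ring atoms run O2, C6, C4, C10, C7 and back to O2. C6 bears the trifluoromethyl group and is double-bonded to C4. C4 bears the pyridine ring, attached through the carbon next to the ring nitrogen. C10 carries O8 as a carbonyl oxygen. C7 carries O3 the same way, and it sits between C10 and the ring oxygen O2.

Now the right side. C7 and O3 stand alone there as carbon monoxide. Two bonds must break for that: O2-C7 and C7-C10. The ring is open, and O2 stays on C6 alone. O2-C6 rises to a double bond. C4-C6 drops to a single bond. C10-C4 rises to a double bond. C7-O3 rises to a triple bond.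

The step drawn here, read from left to right, is a loss of carbon monoxide from a furan-2,3-dione to an alpha-oxoketene.

Two questions are open. How high is the saddle point between these two ends? And which number do I mean when I say "the barrier" of this one saddle point?

I need a reference for the energies. What follows is electronic energy at ωB97M-V/def2-TZVP on geometries from B3LYP-D3(BJ)/def2-SVP in the gas phase wherever nothing else is named, with each barrier counted from the reactant at its lowest located minimum. The step starts with a 27.8 kcal/mol barrier in electronic energy above the reactant at its lowest located minimum at ωB97M-V/def2-TZVP//B3LYP-D3(BJ)/def2-SVP in the gas phase.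

I keep the saddle point and change the kind of energy. With zero-point energy added, I write down a 24.9 kcal/mol barrier in electronic energy with zero-point energy above the reactant at its lowest located minimum at ωB97M-V/def2-TZVP//B3LYP-D3(BJ)/def2-SVP in the gas phase. Enthalpy is the next kind, and here the calculation gives a 25.6 kcal/mol barrier in enthalpy above the reactant at its lowest located minimum at ωB97M-V/def2-TZVP//B3LYP-D3(BJ)/def2-SVP in the gas phase. Free energy comes next, with a 23.8 kcal/mol barrier in free energy (harmonic, 1 atm) above the reactant at its lowest located minimum at ωB97M-V/def2-TZVP//B3LYP-D3(BJ)/def2-SVP in the gas phase.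

The soft vibrations can be treated another way. The treatment of low modes after Grimme gives each vibration an entropy between that of a harmonic oscillator and that of a free rotor, closer to the rotor the softer the vibration, while zero-point energy and enthalpy stay harmonic. With that treatment I have a 24.2 kcal/mol barrier in free energy (low modes after Grimme, 1 atm) above the reactant at its lowest located minimum at ωB97M-V/def2-TZVP//B3LYP-D3(BJ)/def2-SVP in the gas phase.

The standard state remains. I change it for the harmonic case and note a 23.8 kcal/mol barrier in free energy (harmonic, 1 M) above the reactant at its lowest located minimum at ωB97M-V/def2-TZVP//B3LYP-D3(BJ)/def2-SVP in the gas phase. I change it for the Grimme case as well and note a 24.2 kcal/mol barrier in free energy (low modes after Grimme, 1 M) above the reactant at its lowest located minimum at ωB97M-V/def2-TZVP//B3LYP-D3(BJ)/def2-SVP in the gas phase.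

Now I hold the geometries fixed and change the method. On the geometries optimised at B3LYP-D3(BJ)/def2-SVP, the saddle point's and those of the minima on both sides, the barrier in electronic energy above the reactant at its lowest located minimum in the gas phase comes to 29.8 kcal/mol at B3LYP-D3(BJ)/def2-SVP, 34.4 kcal/mol at ωB97X-D/def2-SVP, 30.1 kcal/mol at ωB97X-D/def2-TZVP and 27.8 kcal/mol at ωB97M-V/def2-TZVP. I set each of the other methods against the one that made the geometries. In electronic energy in the gas phase, the change from B3LYP-D3(BJ)/def2-SVP to ωB97X-D/def2-SVP//B3LYP-D3(BJ)/def2-SVP raises the barrier, counted from the reactant at its lowest located minimum, by 4.6 kcal/mol. The second comparison starts from the same place. In electronic energy in the gas phase, the change from B3LYP-D3(BJ)/def2-SVP to ωB97X-D/def2-TZVP//B3LYP-D3(BJ)/def2-SVP moves the barrier, counted from the reactant at its lowest located minimum, by 0.3 kcal/mol, which counts as about the same.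

Where does the step lead? The path ends with a 19.2 kcal/mol reaction energy in electronic energy between the minima at the two ends of the path at B3LYP-D3(BJ)/def2-SVP in the gas phase. The step carries an 11.0 kcal/mol reaction energy in electronic energy between the minima at the two ends of the path at ωB97M-V/def2-TZVP//B3LYP-D3(BJ)/def2-SVP in the gas phase.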